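Let us put the two structures side by side and read them as drawn. The reactant is `[H]/N=[C:3](/C)[N:6](C)C/[CH:8]=[CH:1]\O`. C3 carries a methyl group, a double bond to an imine nitrogen that bears a hydrogen, and a single bond to N6. N6 holds a methyl group of its own and a methylene group, and that methylene is joined to C8. C8 is doubly bonded to C1, and C1 carries the hydroxyl group.

Now the product, `[H]/N=[C:3](/C)[C@H:1](O)[C@@H:8]1C[N:6]1C`. N6, its methylene carbon and C8 make a ring of three atoms. C1 still bears the hydroxyl group, and it is now attached to C3, which keeps its methyl group and its imine nitrogen.

From these drawings we can write down the bookkeeping. C3-C1 forms. N6-C8 forms. N6-C3 breaks. The bond C1-C8 drops to a single bond. The four reacting atoms C3, N6, C8 and C1 make a ring of four atoms at the transition state.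

What is open? How high is the barrier? Where on the path does the transition state lie? And does N6 let go of C3 while the new bonds are made, or at another time?

Two conventions go on the board. For energies, barriers are counted from the minimum at the reactant end of the path; unless something else is named they are given in electronic energy, in the gas phase, at B3LYP-D3(BJ)/def2-SVP. For the bonds, bond orders are Wiberg bond orders in the IAO basis.

We walk the path from the reactant end, and we look at the distance between C3 and C1, at the distance between N6 and C8, and at the amidine bond N6-C3. In the calculation, 1% into the stretch of the path in which the bonds change, the electronic energy at B3LYP-D3(BJ)/def2-SVP in the gas phase stands at 25.8 kcal/mol above the minimum at the reactant end of the path; C3-C1 is 2.73 Å long (bond order 0.01), N6-C8 is 2.30 Å long (0.03), N6-C3 is 1.42 Å long (1.04).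

Next we ask about the top. On its location, the transition state lies at 54% of the stretch of the path in which the bonds change. The computed climb to it is a barrier of 78.9 kcal/mol in electronic energy above the minimum at the reactant end of the path at B3LYP-D3(BJ)/def2-SVP in the gas phase. A single-point energy on the same geometries yields a barrier of 75.6 kcal/mol in electronic energy above the minimum at the reactant end of the path at ωB97M-V/def2-TZVP//B3LYP-D3(BJ)/def2-SVP in the gas phase.

Then the question of sequence, asked for the bond that is given up against each of the two that are made. For the carbon-carbon bond, along the path C3-C1 changes before N6-C3. For the ring-closing bond to nitrogen, along the path N6-C8 changes before N6-C3.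

What remains is the far end of the stretch. There we look at the same three distances again, and at what is left between N6 and C3 once the small ring and the new carbon-carbon link stand in place. At that end, 100% into the stretch of the path in which the bonds change, the electronic energy at B3LYP-D3(BJ)/def2-SVP in the gas phase stands at 49.6 kcal/mol above the minimum at the reactant end of the path; C3-C1 is 1.55 Å long (bond order 0.93), N6-C8 is 1.45 Å long (0.95), N6-C3 is 2.16 Å long (0.12).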